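Bonds first. The step as drawn is `C/[CH:5]=[C:4](\F)C(=[OH+])[CH:9]=[CH2:2]>>C[C@@H:5]1[CH2:2][CH+:9]C(O)=[C:4]1F`. One bond has to form: C2-C5. Nothing is drawn as breaking. C2-C9 drops to a single bond, and C4-C5 drops to a single bond too, as does the carbon-oxygen bond, while the bond from C4 to the oxygen-bearing carbon rises to a double bond. As drawn, from left to right, this step is a Nazarov cyclisation.

Now the neighbours. C5 carries a methyl group and C4 carries fluorine. C2 is a bare methylene end, and C9 is its double-bond partner. Between C4 and C9 sits the carbon that bears the oxygen. As drawn, the positive charge starts on that oxygen and ends on C9, with a hydroxyl group left behind. The product holds a five-membered ring.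

So I have three questions. How far apart are the two ends at the saddle point? How much of each double bond remains there? Does the charge on the two ends shift? I take them in turn.

By bond order is meant the Wiberg bond order in the IAO basis, by charge the IAO charge, at B3LYP-D3(BJ)/def2-SVP. I start with the new bond. The calculation places C2-C5 at 2.14 Å at the transition state. The closed ring has C2-C5 at 1.54 Å at the product end of the path. In bond order, the saddle point has a bond order of 0.42 for C2-C5 at the transition state, and C2-C5 stands at 40% of its change in bond order. The two drawn double bonds stand at a bond order of 1.43 for C2-C9 and a bond order of 1.34 for C4-C5.

And the two ends? The reactant has C2 with a charge of -0.16 e at the reactant end of the path and C5 with a charge of -0.02 e. The saddle point has C2 with a charge of -0.18 e at the transition state and C5 with a charge of -0.05 e.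

Where on the path am I? The saddle point is central. Along the path the bonds change in one stage.

How high is the climb? Barriers are counted from the reactant at its lowest located minimum; unless something else is named they are given in electronic energy, in the gas phase, at ωB97M-V/def2-TZVP//B3LYP-D3(BJ)/def2-SVP. The calculation gives a 21.1 kcal/mol barrier in electronic energy above the reactant at its lowest located minimum at ωB97M-V/def2-TZVP//B3LYP-D3(BJ)/def2-SVP in the gas phase.

What does a surrounding continuum do? In the calculation, going from the gas phase to the SMD (solvation model based on density) continuum model of acetonitrile at B3LYP-D3(BJ)/def2-SVP, in electronic energy, lowers the barrier, counted from the reactant at its lowest located minimum, by 3.8 kcal/mol.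

Where does the step end? It ends with a reaction energy of -4.2 kcal/mol in electronic energy between the separate, relaxed molecules of the two sides at ωB97M-V/def2-TZVP//B3LYP-D3(BJ)/def2-SVP in the gas phase.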